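Bonds to make and break, labels on the atoms: `C[C:5](=[C:2](N)N)[CH2:4]C.[CH2:7]=[CH2:3]>>C/[C:5]([C:2](N)(N)[CH2:3][CH3:7])=[CH:4]/C`. The steps classed with this one are steps that start from two molecules, taken from a public data set and computed anew; they share one pattern of bonds with it: a carbon-carbon bond forms, a carbon-hydrogen bond forms, a carbon-hydrogen bond breaks, a carbon-carbon single bond becomes a double bond and two carbon-carbon double bonds become single bonds. For the class it counts which bonds change and which of them share an atom, nothing else in the molecules; no member has more than 10 non-hydrogen atoms.

Two bonds form here, C2-C3 and C7-H4, and one breaks, C4-H4. One molecule is an open-chain alkene whose double bond joins C2 to C5. C2 carries two amino groups. C5 carries a methyl group and C4, a methylene carbon that bears H4, a second hydrogen and a methyl group of its own. The other molecule is ethene, with C3 and C7 as its two methylene ends, each carrying two hydrogens. H4 passes from C4 to C7 while C2 binds C3 at the other end of the ethene. In the same step, C2-C5 drops to a single bond, C5-C4 rises to a double bond, and C3-C7 drops to a single bond. At the saddle point the reacting atoms C2, C3, C7, H4, C4 and C5 form a ring of six atoms. New in the product are an ethyl group on C2, made of C3 and C7 with the former H4 now on C7, and the double bond between C5 and C4. C2 is now a saturated carbon bearing the two amino groups, the ethyl group and C5. C4 now bears one hydrogen, and the drawing puts the methyl groups on C4 and C5 trans across the new double bond.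

Both barriers are electronic energies in the gas phase, counted from the separated molecules, on geometries from B3LYP-D3(BJ)/def2-SVP. At B3LYP-D3(BJ)/def2-SVP this step's barrier is 32.0 kcal/mol, at ωB97M-V/def2-TZVP 40.7 kcal/mol: a move by +8.7 kcal/mol. In its class, 41 steps computed alike, the same change comes to +8.4 kcal/mol in the median and to between +7.5 kcal/mol and +10.1 kcal/mol in eight of ten: this step lies inside that span. For a next step computed alike expect the barrier at ωB97M-V/def2-TZVP within 1.7 kcal/mol of its barrier at B3LYP-D3(BJ)/def2-SVP plus the class's median: it held in eight of ten or more of these steps. With nothing added this step's barriers at B3LYP-D3(BJ)/def2-SVP and at ωB97M-V/def2-TZVP lie 8.7 kcal/mol apart; adding the median gives 40.4 kcal/mol and leaves 0.3 kcal/mol: within the allowance. This step is one of the 41 steps counted.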